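`C=C[C:3](C(=O)OC)=[N+:4]=[N-:7].N#C[C:1]#[C:5]C#N`

To find the bonds that have to be made, C3-C1 and N7-C5, and the bonds that give up order to them, read this reaction from left to right: `C=C[C:3](C(=O)OC)=[N+:4]=[N-:7].N#C[C:1]#[C:5]C#N>>C=C[C@:3]1(C(=O)OC)[N:4]=[N:7][C:5](C#N)=[C:1]1C#N`. As drawn, from left to right, this step is a 1,3-dipolar cycloaddition of a diazo compound to an alkyne.

What do you have on the left? The first molecule, `C=C[C:3](=[N+:4]=[N-:7])C(=O)OC`, carries its diazo unit on C3. C3 is double-bonded to N4, and N4 is double-bonded to the terminal nitrogen N7, with a formal plus charge on N4 and a formal minus charge on N7. Besides N4, C3 bears two groups, a vinyl group and a methyl ester group, and it has no hydrogen. The second molecule, `N#C[C:1]#[C:5]C#N`, is dicyanoacetylene: two carbons, C1 and C5, joined by a triple bond, each bearing one cyano group. As drawn, the two ends of this molecule are identical, so the labels C1 and C5 tell you only which atom each one meets.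

Which atoms meet, then? C3, the carbon end of the diazo unit, meets C1, and N7, the nitrogen end, meets C5. C3-C1 forms at one end of the alkyne, and N7-C5 forms at the other. And the bonds already there? C3-N4 drops to a single bond, and C1-C5 drops to a double bond. N4-N7 is drawn as a double bond on both sides of the arrow. Does anything leave? Every atom of both molecules stays in the product.

What is new on the right? A five-membered ring of C3, N4, N7, C5 and C1, closed by the two new bonds. C3 is now a stereocentre that bears the vinyl and ester groups, N4 and N7 are neutral, and C5 and C1 each bear a cyano group on the ring double bond.

Counted from the separated molecules; in this class two molecules meet at the saddle point; all at B3LYP-D3(BJ)/def2-SVP, geometries and harmonic frequencies too, as ideal gases at 298.15 K and 1 atm each. From electronic to Gibbs free energy a barrier adds three changes: zero-point energy, thermal enthalpy, and entropy times minus the temperature. In electronic energy 12.1 kcal/mol, in free energy 23.2 kcal/mol: this reaction's correction comes to +11.1 kcal/mol. The entropy term alone comes to +11.2 kcal/mol: at the saddle point two molecules move as one unit, and free motion has turned into vibration. 227 reactions counted for the class: a median correction of +12.8 kcal/mol, four in five between +11.6 kcal/mol and +14.4 kcal/mol; here it lies under that range. For a further reaction of the class: its electronic barrier plus 12.8 kcal/mol, margin 1.6 kcal/mol: enough in at least four of five counted reactions. This reaction's own sum, 24.9 kcal/mol, misses the computed 23.2 kcal/mol by 1.7 kcal/mol: outside the margin.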